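Let us start with what the forecaster had on the board: the structures, the bonds that change, the level, the medium and the question asked. It saw no number of the calculation. Here is the step as we write it: `C[N+:3](=[CH2:9])[N-:1]C(=O)C(F)(F)F.C1COC([C:7]#[CH:6])O1>>C[N:3]1[CH2:9][C:7](C2OCCO2)=[CH:6][N:1]1C(=O)C(F)(F)F`. The step drawn here, read from left to right, is a 1,3-dipolar cycloaddition of an azomethine imine to an alkyne. Partner A is `[CH2:9]=[N+:3](C)[N-:1]C(=O)C(F)(F)F`, which bears N1, N3 and C9, and partner B is `[CH:6]#[C:7]C1OCCO1`, which bears C6 and C7.

Reading off the drawing, N1 carries the trifluoroacetyl group, and N3 carries a methyl group and the double bond to the methylene carbon C9. In partner B the dioxolane ring stands on C7, and C6 is the terminal carbon of the triple bond. Two bonds must form, C9-C7 and N1-C6. The new ring of the product has five members.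

We follow the forecaster now. It reasoned that the trifluoroacetyl group would pull electron density away from N1. It thought the dipole would then be a fairly balanced partner toward a simple alkyne. The forecaster reasoned that the terminal carbon C6 would carry the larger orbital coefficient and would accept the nitrogen readily. The forecaster argued that C9-C7 would have to form at the substituted carbon. It expected N1-C6 to be the more advanced bond at the transition state, with C9-C7 the longer of the two. The forecaster reasoned, mistakenly, that the lost translational and rotational freedom would add to the free-energy cost from the complex; that price is largely paid already when the complex forms. It pictured both new bonds roughly midway toward their product values, and it judged the transition state central.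

Now we turn to the calculation, beginning with the two partners apart. Across them, the gap from the HOMO of partner B to the LUMO of partner A at B3LYP-D3(BJ)/def2-SVP, 4.9 eV, is smaller than the gap from the HOMO of partner A to the LUMO of partner B at B3LYP-D3(BJ)/def2-SVP, 7.3 eV.

We move on to the transition state. It carries a single imaginary frequency of 316i cm-1, and along the path the bonds change in one stage. Of the stretching of the two forming bonds in the imaginary mode, C9-C7 makes up 77%. On the board we write down the new carbon-carbon contact, and the optimised structure has a C9-C7 distance of 2.19 Å at the transition state. The forecast of 2.35 Å for C9-C7 was 0.16 Å too long. Turning to the new contact at nitrogen, we find an N1-C6 distance of 2.31 Å. The forecast of 2.15 Å for N1-C6 was 0.16 Å too short. For scale, the finished ring has a C9-C7 distance of 1.51 Å at the product end of the path and an N1-C6 distance of 1.41 Å.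

Next we need the energy. Here the level is ωB97M-V/def2-TZVP//B3LYP-D3(BJ)/def2-SVP in the gas phase, energies are told in free energy (harmonic, 1 atm) and a barrier is measured from the complex of the two partners, save where something else is named. The calculation places the step at a 15.3 kcal/mol barrier at ωB97M-V/def2-TZVP//B3LYP-D3(BJ)/def2-SVP in the gas phase, in free energy (harmonic, 1 atm), above the complex of the two partners. The blind forecast of 21.0 kcal/mol for the barrier in free energy (harmonic, 1 atm) above the complex of the two partners at ωB97M-V/def2-TZVP//B3LYP-D3(BJ)/def2-SVP in the gas phase was 5.7 kcal/mol too high. Over the whole step we then have a -52.0 kcal/mol reaction energy at ωB97M-V/def2-TZVP//B3LYP-D3(BJ)/def2-SVP in the gas phase, in free energy (harmonic, 1 atm), between the minima at the two ends of the path.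

We come last to how far the bonds have travelled. Charges are IAO charges and bond orders are Wiberg bond orders in the IAO basis, at B3LYP-D3(BJ)/def2-SVP. At the transition state we read C9-C7 with a bond order of 0.31 at the transition state and N1-C6 with a bond order of 0.24. C9-C7 stands at 31% of its change in bond order, and N1-C6 stands at 22% of its change in bond order. The blind forecast that N1-C6 would be the more advanced bond does not hold: here C9-C7 is both further along and shorter. The double bond of partner A and the triple bond of partner B stand at C9-N3 with a bond order of 1.44 and C7-C6 with a bond order of 2.52. The partners carry a net charge of 0.01 e on partner A at the transition state and a net charge of -0.01 e on partner B at the transition state. The two forming bonds come to a synchronicity of 0.84 at the transition state. On average the two forming bonds stand at 26% of their change in bond order at the transition state. As for the look of this point on the path, the blind forecast that the transition state would be central does not hold: the saddle point is early.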